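Start with the drawing: `Cl[C:8]#[N+:5][O-:1].C/[N:2]=[CH:9]/CCC#N>>C[N:2]1[C:8](Cl)=[N:5][O:1][C@@H:9]1CCC#N`. C8 carries a chlorine and is joined by a triple bond to N5, which holds the positive charge. N5 in turn carries O1, which holds the negative charge. On the other partner, N2 carries a methyl group and is joined by a double bond to C9. C9 carries one hydrogen and a chain of two methylene groups that ends in a cyano group. Two bonds form, C8-N2 and O1-C9, while C8-N5 drops to a double bond and N2-C9 drops to a single bond. The product has a ring of five atoms: O1, N5, C8, N2 and C9, with the chlorine still on C8 and the cyano chain on C9.

The step drawn here, read from left to right, is a 1,3-dipolar cycloaddition of a nitrile oxide to an imine.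

How high is the barrier of this step? Does that height stay put when the kind of energy changes? And from which point on the path should the count begin?

To have one figure to work from, a convention is needed: here the level is ωB97M-V/def2-TZVP//B3LYP-D3(BJ)/def2-SVP in the gas phase, energies are told in electronic energy and a barrier is measured from the separated molecules, save where something else is named. On that footing the calculation arrives at a barrier of 6.9 kcal/mol above the separated molecules, in electronic energy at ωB97M-V/def2-TZVP//B3LYP-D3(BJ)/def2-SVP in the gas phase.

That figure treats the nuclei as standing still. Zero-point energy is the vibrational energy that a molecule keeps even at absolute zero. With that term included, the saddle point carries a barrier of 7.6 kcal/mol above the separated molecules, in electronic energy with zero-point energy at ωB97M-V/def2-TZVP//B3LYP-D3(BJ)/def2-SVP in the gas phase. Next comes a barrier of 6.9 kcal/mol above the separated molecules, in enthalpy at ωB97M-V/def2-TZVP//B3LYP-D3(BJ)/def2-SVP in the gas phase.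

What happens on going over to free energy? Here the step shows a barrier of 20.6 kcal/mol above the separated molecules, in free energy (harmonic, 1 atm) at ωB97M-V/def2-TZVP//B3LYP-D3(BJ)/def2-SVP in the gas phase. At B3LYP-D3(BJ)/def2-SVP in the gas phase, free energy (harmonic, 1 atm) in place of electronic energy raises the barrier, counted from the separated molecules, by 13.7 kcal/mol. What does the handling of the low modes do? Changing it brings a barrier of 20.1 kcal/mol above the separated molecules, in free energy (low modes after Grimme, 1 atm) at ωB97M-V/def2-TZVP//B3LYP-D3(BJ)/def2-SVP in the gas phase.

The standard state is the remaining choice. Moved to that footing, the harmonic treatment has a barrier of 18.7 kcal/mol above the separated molecules, in free energy (harmonic, 1 M) at ωB97M-V/def2-TZVP//B3LYP-D3(BJ)/def2-SVP in the gas phase. The other treatment of the low modes has a barrier of 18.2 kcal/mol above the separated molecules, in free energy (low modes after Grimme, 1 M) at ωB97M-V/def2-TZVP//B3LYP-D3(BJ)/def2-SVP in the gas phase.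

Every figure so far starts from the separated molecules. The two partners also sit as a complex at the reactant end of the path, and that minimum is a starting point of its own. The same saddle point then carries a barrier of 12.1 kcal/mol above the complex of the two partners, in electronic energy at ωB97M-V/def2-TZVP//B3LYP-D3(BJ)/def2-SVP in the gas phase. Free energy from that zero gives a barrier of 14.8 kcal/mol above the complex of the two partners, in free energy (harmonic, 1 M) at ωB97M-V/def2-TZVP//B3LYP-D3(BJ)/def2-SVP in the gas phase.

How far apart do the two zeros lie? The gap has a figure of its own. Counted from the complex of the two partners the barrier in electronic energy at B3LYP-D3(BJ)/def2-SVP in the gas phase is 6.8 kcal/mol higher than counted from the separated molecules. Keep basis-set superposition in mind: with a double-zeta basis, partners that sit close use each other's basis functions, so the complex and the saddle point both come out a few kcal/mol too low relative to the separated molecules.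

Where does the step lead once the ring is closed?

The path has a reaction energy of -42.8 kcal/mol between the minima at the two ends of the path, in electronic energy at B3LYP-D3(BJ)/def2-SVP in the gas phase.

It also has a reaction energy of -50.4 kcal/mol between the minima at the two ends of the path, in electronic energy at ωB97M-V/def2-TZVP//B3LYP-D3(BJ)/def2-SVP in the gas phase.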